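`CC(=O)OC[C@H:4](C(C)C)[C:9](=O)[CH:2]=[N+:5]=[N-:8]`

Which bonds among C4, C9, C2, N5 and N8 have to be made and broken in `CC(=O)OC[C@H:4](C(C)C)[C:9](=O)[CH:2]=[N+:5]=[N-:8]>>CC(=O)OC[C@H:4](C(C)C)[CH:2]=[C:9]=O.[N:5]#[N:8]`?

The step drawn here, read from left to right, is a Wolff rearrangement.

What is the reactant? It is an alpha-diazo ketone. C9 is the ketone carbon: it bears the carbonyl oxygen and is bonded to C4 on one side and to C2 on the other. C2 carries one hydrogen and the diazo group, in which N5 bears the formal positive charge and N8, the terminal nitrogen, bears the formal negative charge.

What sits at C4? This carbon is a stereocentre. Besides C9 it bears one hydrogen, an isopropyl group and a methylene group whose oxygen carries an acetyl group, so an acetate ester stands one carbon away from C4. No bond of the ester or of the isopropyl group is on the list of changes.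

Which bonds change? One bond forms: C4-C2. Two bonds break: C4-C9 and C2-N5. C9-C2 rises to a double bond. N5-N8, drawn as a double bond in the reactant, is drawn as a triple bond on the right. All five changes are drawn in the same step. The carbonyl oxygen stays on C9 throughout, and the chain of these three carbons, with C9 in the middle on the left, has C2 in the middle on the right.

What is new on the right? The organic product is a ketene: C9 now bears double bonds to oxygen and to C2 and no further group, and C2 bears C4 and one hydrogen. N5 and N8 stand apart as neutral dinitrogen.

B3LYP-D3(BJ)/def2-SVP for energies, geometries and harmonic frequencies alike, an ideal gas at 298.15 K and 1 atm; in this class one molecule passes through the saddle point, and barriers count from the reactant at its lowest located minimum. A Gibbs free energy of activation adds to the electronic barrier the changes in zero-point energy, thermal enthalpy and, times minus the temperature, entropy. In electronic energy 43.3 kcal/mol, in free energy 38.4 kcal/mol: this reaction's correction comes to -4.9 kcal/mol. One molecule keeps its translation and nearly all its rotation: the entropy term alone comes to -2.1 kcal/mol. Over 104 counted reactions of the class: a median of -4.9 kcal/mol, -5.6 kcal/mol to -3.6 kcal/mol for four in five; here it lies inside that range. Among these reactions a correction of -4.9 kcal/mol brought the electronic barrier to the one in free energy, within a margin of 1.3 kcal/mol, in at least four cases in five. Here: 43.3 kcal/mol less 4.9 kcal/mol leaves 38.4 kcal/mol, against 38.4 kcal/mol computed: 0.0 kcal/mol apart, inside the margin. On the same geometries the more reliable ωB97M-V/def2-TZVP gives this step an electronic barrier of 32.6 kcal/mol.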